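Read off the drawing `C/[N:4]=[CH:9]/[CH:5]=[C:6](/c1ccc(C#N)cc1)[CH3:8]>>C[NH:4]/[CH:9]=[CH:5]\[C:6](c1ccc(C#N)cc1)=[CH2:8]`, N4 carries a methyl group and is doubly bonded to C9. C9 is singly bonded to C5, and C5 is doubly bonded to C6. C6 bears a benzene ring with a cyano group on it, and it also bears the methyl carbon C8, which holds H8 among its hydrogens. As drawn, from left to right, this step is a [1,5] sigmatropic shift of hydrogen from a methyl group, cis to the imine carbon and facing the lone pair of nitrogen, to the nitrogen of a 1-azadiene, giving a dienamine.

The drawn structures name what must change. H8-N4 forms and H8-C8 breaks. C8-C6 rises to a double bond, and so does C5-C9. C6-C5 drops to a single bond, and C9-N4 drops to a single bond as well. In the drawn product N4 carries the former H8 beside its methyl group, C9 and C5 share a double bond, and C8 is a methylene end on C6.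

From these structures alone, what would one expect? The forecaster reasoned that H8 would pass over the cyclic array running from C8 through C6, C5 and C9 to N4. It concluded that the shift should be a single concerted event. The forecaster expected the breaking bond and the forming bond to progress in step, with H8 roughly midway at the saddle point. Neither bond was expected to lead, and the transition state should sit centrally. The forecaster argued that the barrier would come from H8 having to bridge two atoms held apart by the diene framework.

For the path itself, unless something else is named, barriers are counted from the minimum at the reactant end of the path and given in electronic energy, in the gas phase, at B3LYP-D3(BJ)/def2-SVP, and by bond order is meant the Wiberg bond order in the IAO basis, by charge the IAO charge.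

Where does the transition state lie? The transition state comes at 43% of the stretch of the path in which the bonds change. The bonds to look at there are H8-C8 and H8-N4. 43% of the way along the stretch of the path in which the bonds change, the electronic energy at B3LYP-D3(BJ)/def2-SVP in the gas phase lies 24.4 kcal/mol above the minimum at the reactant end of the path; H8-N4 measures 1.31 Å (bond order 0.45), H8-C8 measures 1.40 Å (0.44). H8-C8 and H8-N4 are about equally far along at the transition state. The blind forecast that the transition state would be central holds: the two forming and breaking bonds have made 51% of their change in bond order at the transition state, on average: by that measure (under 40% early, over 60% late) it is central; where it lies on the way, in per cent of the stretch, is another measure.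

Where on the stretch do H8-C8 and H8-N4 each reach the middle of their change? H8-C8 has made half of its change by 42% of the stretch of the path in which the bonds change, and H8-N4 has made half of its change by 44% of that stretch. On the sequence of these two bonds, the blind forecast that the two bonds would change together along the path is left without a verdict here. The forecast that the path would run in one stage holds: along the path the bonds change in one stage.

How high is the climb to this saddle point? The calculation gives a barrier of 27.7 kcal/mol in electronic energy above the minimum at the reactant end of the path at ωB97M-V/def2-TZVP//B3LYP-D3(BJ)/def2-SVP in the gas phase, and beside it stands a barrier of 24.4 kcal/mol in electronic energy above the minimum at the reactant end of the path at B3LYP-D3(BJ)/def2-SVP in the gas phase. The blind forecast of 32.0 kcal/mol for the barrier in electronic energy above the minimum at the reactant end of the path at B3LYP-D3(BJ)/def2-SVP in the gas phase lies 7.6 kcal/mol over the calculated value.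

Then the eye turns to H8-N4 and H8-C8 once more. 77% of the way along the stretch of the path in which the bonds change, the electronic energy at B3LYP-D3(BJ)/def2-SVP in the gas phase lies 12.6 kcal/mol above the minimum at the reactant end of the path; H8-N4 measures 1.03 Å (bond order 0.80), H8-C8 measures 1.80 Å (0.09).

From the point at 77% of that stretch the energy has 10.4 kcal/mol yet to fall to the minimum at the product end of the path. The step carries a 2.2 kcal/mol reaction energy in electronic energy between the minima at the two ends of the path at B3LYP-D3(BJ)/def2-SVP in the gas phase.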